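How high is the barrier here? We start at the board with the drawing. `c1(NC(C)C)nc2c(scc2[C@@H]2[CH2:2][N:7]([C:5]([c:1]3cccc[cH:6]3)=[O:4])[CH2:3]C2)c(n1CC)=O` We see a five-membered ring holding N7, with C2 and C3 as the ring carbons bonded to it, and N7 carries C5, which bears O4 and a phenyl ring through C1. The ring carbon next to C2 holds a thiophene fused to a pyrimidinone, and that fused unit carries an ethyl group and an isopropylamino group. The moving part is C5-N7. The motion is a rotation around the bond from carbon to nitrogen in a tertiary amide. We put a forecast on the board before we open any numbers. Behind both geometries and energies stands OrbMol v2, a neural network potential.

The forecaster began with the amide: the nitrogen lone pair donated into the carbonyl, rotation broke that overlap, and this loss was taken to set most of the barrier. The five-membered ring, the reasoning ran, held the nitrogen nearly flat and kept donation strong, which pointed to a higher barrier than a six-membered ring or an open-chain amine would give. The phenyl ring pulled the other way, competing weakly for the carbonyl and twisting out of the amide plane against the neighbouring ring methylene, a strain the forecaster saw easing at the transition state. The heteroaromatic substituent, pointing outward from the ring carbon next to C2, was judged too remote to touch the axis, which left the start and end forms nearly equal in energy. With nothing around the molecule to stabilise its polar ground state, the forecaster kept the barrier modest and committed to a figure. At the transition state the nitrogen was pictured as pyramidalising, its lone pair leaving the carbonyl system and the bond stretching toward a single bond.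

Now we open the calculation. The potential was built to copy ωB97M-V with def2-TZVPD. We begin with the energies. The scale is gas-phase electronic energy, from the starting minimum. The path makes a climb of 14.3 kcal/mol to the saddle point. The path started from one starting conformer. The forecast of 15.0 kcal/mol for the barrier lay 0.7 kcal/mol too high. End minus start is -0.8 kcal/mol, too little to call one the lower.

Next we follow the atoms on the board. The side of O4 is held by C2 in the first minimum and by C3 in the second minimum. The dihedral angle O4-C5-N7-C3 moves from about 160° through 63° at the saddle to about 5°. The torsion O4-C5-N7-C2 runs from about 0° in the first minimum to -56° at the saddle and to about -165° in the second minimum. At the saddle point both groups on N7 lean toward O4, one on each face of the carbonyl plane. In the first minimum C5-N7 is 1.36 Å, at the saddle point 1.44 Å, in the second minimum 1.35 Å. The guess of 1.44 Å for the axis at the saddle point met the computed value. The angle sum at N7 goes from 357° in the first minimum to about 330° at the saddle point and to 360° in the second minimum. C5-O4 reads 1.21 Å in the transition state, against 1.22 Å in the first minimum and 1.22 Å in the second minimum. In the first minimum C5-C1 is 1.50 Å, at the saddle point 1.49 Å, in the second minimum 1.50 Å. We finish with the phenyl ring. A turn about C5-C1 comes with the motion. In the first minimum the tilt about C5-C1, counted from flat, is about 45°, at the saddle point about 5°, in the second minimum about 60°. Only one of the two ways over the top was followed.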